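Notes to self on `CC[C:2](O)([OH:6])[NH:8][CH:7]=[O:5]>>CC[C:2](O)=[O:6].[H]/[N:8]=[CH:7]/[OH:5]`. Start from the drawing of `CC[C:2](O)([OH:6])[NH:8][CH:7]=[O:5]`. C2 carries four things: an ethyl group, two hydroxyl groups and the nitrogen N8. One of those hydroxyls is O6 with its hydrogen H6. N8 still has its own hydrogen and is bonded to C7, the formyl carbon, which carries one hydrogen and the carbonyl oxygen O5. Walking round from H6: O6, C2, N8, C7, O5, and O5 is where H6 ends up.

Products are `CC[C:2](=[O:6])O` and `[H]/[N:8]=[CH:7]/[OH:5]`. Reading the two sides against each other: O5-H6 forms, O6-H6 breaks, C2-N8 breaks. C2-O6 rises to a double bond, giving the acid carbonyl. N8-C7 rises to a double bond, and C7-O5 drops to a single bond, giving the imidic acid form of formamide. At the saddle point the reacting atoms form a ring of six atoms, the six I just walked round.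

The saddle point and the minima on both sides were optimised at B3LYP-D3(BJ)/def2-SVP; every other level is a single point on those structures. Convention for everything below: what follows is electronic energy at B3LYP-D3(BJ)/def2-SVP in the gas phase wherever nothing else is named, with each barrier counted from the minimum at the reactant end of the path.

Open questions. What does the dispersion term do to this barrier? What does going to each of the two triple-zeta levels do to it? How high is the barrier at each level?

Dispersion term to start with: at B3LYP-D3(BJ)/def2-SVP, in electronic energy, the D3(BJ) dispersion term moves the barrier, counted from the minimum at the reactant end of the path, by 0.4 kcal/mol, which counts as about the same. Next level: set against B3LYP-D3(BJ)/def2-SVP, M06-2X/def2-TZVP//B3LYP-D3(BJ)/def2-SVP raises the barrier, counted from the minimum at the reactant end of the path, by 2.1 kcal/mol, both in electronic energy in the gas phase. And the remaining one: set against B3LYP-D3(BJ)/def2-SVP, ωB97M-V/def2-TZVP//B3LYP-D3(BJ)/def2-SVP raises the barrier, counted from the minimum at the reactant end of the path, by 2.3 kcal/mol, both in electronic energy in the gas phase.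

Now the barriers themselves, same order of levels. At the geometry's own level the computed value is a barrier of 17.2 kcal/mol in electronic energy above the minimum at the reactant end of the path at B3LYP-D3(BJ)/def2-SVP in the gas phase. With the dispersion term left off, the calculation gives a barrier of 16.8 kcal/mol in electronic energy above the minimum at the reactant end of the path at B3LYP/def2-SVP//B3LYP-D3(BJ)/def2-SVP in the gas phase. The single points then yield a barrier of 19.3 kcal/mol in electronic energy above the minimum at the reactant end of the path at M06-2X/def2-TZVP//B3LYP-D3(BJ)/def2-SVP in the gas phase. For the fourth level I have a barrier of 19.5 kcal/mol in electronic energy above the minimum at the reactant end of the path at ωB97M-V/def2-TZVP//B3LYP-D3(BJ)/def2-SVP in the gas phase.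

Reaction energies, kept apart from the barriers. How do the two ends of the path compare at each level? The geometry's own level has a 2.1 kcal/mol reaction energy in electronic energy between the minima at the two ends of the path at B3LYP-D3(BJ)/def2-SVP in the gas phase. Dropping the dispersion term leaves a 0.6 kcal/mol reaction energy in electronic energy between the minima at the two ends of the path at B3LYP/def2-SVP//B3LYP-D3(BJ)/def2-SVP in the gas phase. The third level comes out with a 3.3 kcal/mol reaction energy in electronic energy between the minima at the two ends of the path at M06-2X/def2-TZVP//B3LYP-D3(BJ)/def2-SVP in the gas phase. The fourth level shows a 2.4 kcal/mol reaction energy in electronic energy between the minima at the two ends of the path at ωB97M-V/def2-TZVP//B3LYP-D3(BJ)/def2-SVP in the gas phase.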